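Start with what the drawing gives you, the groups at the reacting atoms: `FC(F)(F)O[CH2:8][C:2]([CH:3]=[N+:9]=[N-:5])=[O:1]>>[N:5]#[N:9].FC(F)(F)O[CH2:8][CH:3]=[C:2]=[O:1]`. The step drawn here, read from left to right, is a Wolff rearrangement.

What do you have on the left? One molecule, with a chain of three carbons, C8, C2 and C3. C2 in the middle is the carbonyl carbon, double-bonded to O1. On one side of it stands C3, which bears one hydrogen and the diazo group: C3 is double-bonded to N9, N9 carries the formal positive charge, and the terminal N5 carries the formal negative charge. On the other side stands C8, a methylene carbon, and C8 bears an oxygen that leads on to a trifluoromethyl group. The trifluoromethoxy group therefore sits on C8, one bond away from C2 and two bonds away from C3.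

And on the right? Two molecules, dinitrogen and a ketene. Which bonds have to change to get there? Read them off the labels. C3-N9 breaks, and N9 and N5 leave as dinitrogen, joined by a triple bond, with neither atom bearing a formal charge. C8-C2 breaks and C8-C3 forms, in the same step. C2-C3 rises to a double bond. What is new in the ketene? C3 now bears the methylene carbon C8 and its hydrogen, and C2 is bonded to C3 and O1 alone, with a double bond on each side.

Gas phase, electronic energies, barriers from the reactant at its lowest located minimum; the geometries come from B3LYP-D3(BJ)/def2-SVP. From B3LYP-D3(BJ)/def2-SVP to B3LYP-D3(BJ)/def2-TZVP this step's barrier goes from 49.0 kcal/mol to 43.8 kcal/mol: by -5.2 kcal/mol. For that change the class's median is -5.7 kcal/mol over 101 steps computed alike; eight of ten lie between -6.2 kcal/mol and -4.9 kcal/mol; this step lies inside that span. Add the class's median to a barrier at B3LYP-D3(BJ)/def2-SVP: in eight of ten or more of these steps the sum lay within 0.8 kcal/mol of the barrier at B3LYP-D3(BJ)/def2-TZVP; on a next step of the class allow for as much. This step's own sum, 43.3 kcal/mol, misses its barrier at B3LYP-D3(BJ)/def2-TZVP by 0.5 kcal/mol: within the allowance; without the median added the miss is 5.2 kcal/mol; this step is one of the 101 steps counted.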